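`[CH2:2]=[CH:1][CH:8]=[CH2:4].C[CH:3]=[S:6]`

C2 and C4 of the diene `[CH2:2]=[CH:1][CH:8]=[CH2:4]` are unsubstituted methylene ends, joined through C1 and C8, each of which bears one hydrogen. In the thiocarbonyl compound `C[CH:3]=[S:6]`, C3 bears a methyl group and one hydrogen and is double-bonded to S6, a terminal sulfur atom. The reaction as drawn is `[CH2:2]=[CH:1][CH:8]=[CH2:4].C[CH:3]=[S:6]>>C[C@H:3]1[CH2:2][CH:1]=[CH:8][CH2:4][S:6]1`. As drawn, from left to right, this step is a hetero-Diels-Alder reaction of a diene with a thiocarbonyl compound. Two bonds form: C2-C3 joins one end of the diene to the thiocarbonyl carbon, and C4-S6 joins the other end to sulfur. C3-S6 drops to a single bond, as do C2-C1 and C8-C4, and C1-C8 rises to a double bond. New in the product, `C[C@H:3]1[CH2:2][CH:1]=[CH:8][CH2:4][S:6]1`, is a six-membered ring of five carbons and one sulfur, in which C3 bears the methyl group, one hydrogen and a defined configuration, and S6 bears two carbons. The two barriers told here count from the separated molecules; in this class two molecules meet at the saddle point; all at B3LYP-D3(BJ)/def2-SVP, geometries and harmonic frequencies too, as ideal gases at 298.15 K and 1 atm each. The Gibbs free energy of activation is the electronic barrier plus the changes in zero-point energy and thermal enthalpy, plus the entropy term, which is minus the temperature times the change in entropy. This step's barrier goes from 5.0 kcal/mol in electronic energy to 19.1 kcal/mol in free energy: by +14.1 kcal/mol. At the saddle point the two partners travel and tumble as one body; the free motion that is lost shows in the entropy term, +13.0 kcal/mol by itself. Four in five corrections among 148 counted steps of this class fall between +13.8 kcal/mol and +15.8 kcal/mol; the median is +14.7 kcal/mol; the step told here lies inside that range. For a further step of the class: its electronic barrier plus 14.7 kcal/mol, margin 1.1 kcal/mol: enough in at least four of five counted steps. This step's own sum, 19.7 kcal/mol, misses the computed 19.1 kcal/mol by 0.6 kcal/mol: inside the margin.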